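A: Bonds first. In `CO[C@@H:5]1[CH2:6][C:8](C(F)(F)F)=[N:4]1>>CO/[CH:5]=[N:4]\[C:8](C(F)(F)F)=[CH2:6]` the bond that has to break is C6-C5. Between atoms that start apart, no new bond forms.

B: What else differs between the two drawings?

A: C6-C8 rises to a double bond, N4-C5 rises to a double bond, and C8-N4 drops to a single bond.

B: And what sits on those atoms?

A: The reactant holds a four-membered ring of three carbons and one nitrogen. C5 carries a methoxy group and one hydrogen, C6 is a methylene carbon, and C8 carries the trifluoromethyl group.

A: The step drawn here, read from left to right, is a four-electron ring opening of a 1-azetine.

B: Does anything interrupt the path between the two ends, and how long is the breaking bond at the saddle point?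

A: The path has a single stage. For the breaking bond, the calculation has C6-C5 measuring 1.57 Å at the reactant end of the path, then C6-C5 measuring 2.15 Å at the transition state. The optimised saddle point has a single imaginary frequency of 670i cm-1.

B: How far has each bond come there? Where does that put the structure between reactant and product?

A: The bond orders are of Wiberg's kind, in the IAO basis and the charges are IAO charges, at B3LYP-D3(BJ)/def2-SVP. C6-C5 stands at 49% of its change in bond order at the transition state. The remaining three bonds appear as C6-C8 with a bond order of 1.27, N4-C5 with a bond order of 1.19 and C8-N4 with a bond order of 1.58. This is a central transition state.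

B: Which end of the stretching bond takes up electron density?

A: For the methylene end, the calculation has a charge of -0.32 e on C6 at the reactant end of the path, then a charge of -0.43 e on C6 at the transition state. For the methoxy-bearing end, it has a charge of 0.21 e on C5 at the reactant end of the path, then a charge of 0.26 e on C5 at the transition state.

B: How high is the barrier, and how much does it depend on the functional?

A: Energies are given in electronic energy with zero-point energy at ωB97M-V/def2-TZVP//B3LYP-D3(BJ)/def2-SVP in the gas phase, unless something else is named, and a barrier is counted from the reactant at its lowest located minimum. The barrier in electronic energy with zero-point energy above the reactant at its lowest located minimum in the gas phase, always with the saddle point and the minima on both sides as optimised at B3LYP-D3(BJ)/def2-SVP, comes to 32.3 kcal/mol at B3LYP-D3(BJ)/def2-SVP, 32.5 kcal/mol at B3LYP-D3(BJ)/def2-TZVP, 35.3 kcal/mol at PBE0-D3(BJ)/def2-SVP, 37.5 kcal/mol at ωB97X-D/def2-TZVP and 36.9 kcal/mol at ωB97M-V/def2-TZVP.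

B: Does a polar continuum around the molecule move it?

A: Going from the gas phase to a conductor-like polarizable continuum model of acetonitrile at B3LYP-D3(BJ)/def2-SVP, in electronic energy, moves the barrier, counted from the reactant at its lowest located minimum, by 0.2 kcal/mol, which counts as about the same.

B: Where does the step end?

A: The open-chain product lies at the end of the path, with a reaction energy in electronic energy with zero-point energy between the separate, relaxed molecules of the two sides at ωB97M-V/def2-TZVP//B3LYP-D3(BJ)/def2-SVP in the gas phase that comes to -8.7 kcal/mol.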